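Question: for the step `Br[C:7]#[N+:1][O-:2].FC(F)(F)/[N:6]=[CH:9]/c1ccccc1>>FC(F)(F)[N:6]1[C:7](Br)=[N:1][O:2][C@H:9]1c1ccccc1`, what sits at the reacting atoms, which bonds are new, and what is the product?

On the left, C7 of `[O-:2][N+:1]#[C:7]Br` carries a bromine atom and is joined by a triple bond to N1. N1 bears a formal positive charge and is bonded to O2, the atom with the formal negative charge. The other molecule, `FC(F)(F)/[N:6]=[CH:9]/c1ccccc1`, has a double bond between N6 and C9. N6 carries a trifluoromethyl group, and C9 carries one hydrogen and a phenyl ring.

As drawn, from left to right, this step is a 1,3-dipolar cycloaddition of a nitrile oxide to an imine.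

The right-hand side is one molecule, `FC(F)(F)[N:6]1[C:7](Br)=[N:1][O:2][C@H:9]1c1ccccc1`. Two bonds form and no atom leaves. C7 of the nitrile oxide bonds to the imine nitrogen: C7-N6 is a new bond. O2, at the other end of the nitrile oxide, bonds to the imine carbon: O2-C9 is a new bond. C7-N1 is drawn triple on the left and double on the right. N6-C9 drops to a single bond.

The ring of the product has five atoms, in the order N6, C7, N1, O2, C9. N6 has three single bonds, to C7, to C9 and to the trifluoromethyl group. N1 and O2 carry no formal charge in the product. C9 has four different groups on it and is a stereocentre, drawn in one configuration.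

The geometries come from B3LYP-D3(BJ)/def2-SVP and stay the same at both levels; the energies are electronic, in the gas phase; each reaction energy is taken between the separate, relaxed molecules of the two sides. The reaction energy of this step is -35.9 kcal/mol at B3LYP-D3(BJ)/def2-SVP, -30.2 kcal/mol at B3LYP-D3(BJ)/def2-TZVP; that is a shift of +5.7 kcal/mol. In this class, with 74 steps counted, the median shift is +5.4 kcal/mol, with eight of ten between +4.2 kcal/mol and +6.8 kcal/mol; this step, one of those counted, lies inside that span. As to a further step of the class, the class's rule gives its reaction energy at B3LYP-D3(BJ)/def2-TZVP as the one at B3LYP-D3(BJ)/def2-SVP plus 5.4 kcal/mol; the margin is 1.4 kcal/mol, as far as that span reaches from the median; it is the shift's spread that the margin measures: how near either level comes to the true value is another matter. This step by the rule: -35.9 kcal/mol plus 5.4 kcal/mol comes to -30.5 kcal/mol; the value computed at B3LYP-D3(BJ)/def2-TZVP is -30.2 kcal/mol; the difference, 0.3 kcal/mol, is inside the margin. B3LYP-D3(BJ)/def2-TZVP puts this step's reaction energy too high: on the same geometries ωB97M-V/def2-TZVP gives -42.7 kcal/mol.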